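`C[C:2]1=[CH:4][C@H:9](c2ncco2)[O:3]1`

Two groups stand on the reacting atoms as drawn: a methyl group on C2 and an oxazole ring on C9, in the step `C[C:2]1=[CH:4][C@H:9](c2ncco2)[O:3]1>>C[C:2](/[CH:4]=[CH:9]/c1ncco1)=[O:3]`. The remaining substituents at these atoms are single hydrogens, one on C4 and one on C9, and O3 carries no substituent. The reactant is a four-membered ring of one oxygen and three carbons, running O3, C2, C4, C9 and back to O3. Within that ring C2 and C4 share a double bond, and C9 is the one saturated ring carbon. C9 is also a stereocentre, drawn with a defined configuration, and its four neighbours are O3, C4, a hydrogen and the oxazole ring. The oxazole ring has five atoms, among them one nitrogen and one oxygen, and it is attached through the carbon that stands between those two heteroatoms. Its attachment places it directly next to C4 and O3, which are both bonded to C9. The product is an open chain, a methyl ketone in which C2 is the carbonyl carbon and O3 the carbonyl oxygen. It is drawn as the trans alkene, with the acetyl group on C4 and the oxazole ring on C9.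

The step drawn here, read from left to right, is a four-electron ring opening of a 2H-oxete.

Reactant and product are isomers: no atom enters or leaves, and the step is a reorganisation of the bonds among C2, C4, C9 and O3. One bond breaks, and that is O3-C9, the ring bond between the oxygen and the carbon that bears the oxazole ring. With that break the ring is open. O3-C2 rises to a double bond, which makes O3 the carbonyl oxygen of the product. C4-C9 rises to a double bond, placing the new alkene next to the oxazole ring. C2-C4 drops to a single bond, leaving C2 joined to C4 as the carbonyl carbon of the acetyl group. C9 is no longer a stereocentre in the product, where it is an alkene carbon with one hydrogen. The methyl group stays on C2 and the oxazole ring stays on C9 on both sides of the arrow, and none of the bonds of that ring stands among those that change.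

A bond's progress is the share made of its change in Wiberg bond order from end to end of the path; the energies, electronic, in the gas phase, at B3LYP-D3(BJ)/def2-SVP, count from the minimum at the reactant end of the path. 18.1 kcal/mol is the barrier, -34.4 kcal/mol the reaction energy. The saddle point in numbers: O3-C9 1.95 Å (bond order 0.51). There the breaking bond has come 45% of its way; in its class, 209 steps computed alike, the median is 48% and eight of ten lie between 45% and 57%: this step lies at the lower edge of that span, within a point of its end. These steps split at their median reaction energy, -27.6 kcal/mol: the more downhill half has its saddle points at a median of 48%, the other half at 50%: 2 points apart, the more downhill half the less far along, but step by step the tie is weak (a correlation of +0.23 between reaction energy and progress; under +0.50): in this class the two halves do not part clearly; this step is of the more downhill half. Three classes, computed alike and ordered by their median reaction energies, each with that median and, behind it, the median of how far the bonds have come at its saddle points: a 1,3-dipolar cycloaddition of a nitrile oxide to an alkyne, 118 steps: -76.2 kcal/mol, 18%; this step's class, 209 steps: -27.6 kcal/mol, 48%; a loss of carbon monoxide from a pyrrole-2,3-dione to an imidoylketene, 49 steps: +39.7 kcal/mol, 75%. A next step of this step's class has 9 points to allow for around the class's median: eight of ten or more of its steps keep within that. At the more reliable ωB97M-V/def2-TZVP the median reaction energy for the loss of carbon monoxide from a pyrrole-2,3-dione to an imidoylketene would be about +31 kcal/mol in place of +39.7 kcal/mol.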